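What changes in this molecule, bond by bond, and how high is the barrier?

Let us begin with the structures as drawn, which hold the groups on and beside the reacting atoms: `CC(=O)C[C@:6]1([Cl:1])[N:2]=[N:3]1>>CC(=O)C[C:6][Cl:1].[N:2]#[N:3]`. As drawn, from left to right, this step is a loss of dinitrogen from a diazirine to a carbene. C6 has four neighbours: Cl1, N2, N3 and the carbon of a methylene group. It bears no hydrogen. The methylene group ties C6 to a ketone carbonyl carbon, and the other side of that carbonyl carbon bears a methyl group. None of the atoms of this chain carries a label, and the chain is drawn alike on both sides of the arrow. N2 and N3 bear neither a substituent nor a hydrogen: each is joined to C6 and to the other nitrogen, and N2-N3 is drawn as a double bond. C6, N2 and N3 make up a ring of three atoms, the one ring in the reactant. No atom in any of the three species is drawn with a formal charge.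

Now the changes. Two bonds break, C6-N2 and C6-N3, and these are the two ring bonds from carbon to nitrogen. As drawn, no bond forms between atoms that were unconnected. N2-N3, double in the ring, is drawn as a triple bond in the product dinitrogen. Cl1 stands on C6 on both sides of the arrow. What is new is an open chain with C6 at its end, bearing Cl1 and the methylene carbon and nothing else, beside a free molecule in which N2 and N3 are joined to each other alone.

In this class one molecule passes through the saddle point; level, geometries and harmonic frequencies: B3LYP-D3(BJ)/def2-SVP; an ideal gas, 298.15 K, 1 atm; barriers count from the reactant at its lowest located minimum. A Gibbs free energy of activation adds to the electronic barrier the changes in zero-point energy, thermal enthalpy and, times minus the temperature, entropy. In electronic energy 35.6 kcal/mol, in free energy 32.5 kcal/mol: this reaction's correction comes to -3.1 kcal/mol. One molecule keeps its translation and nearly all its rotation: the entropy term alone comes to -1.0 kcal/mol. Over 53 counted reactions of the class: a median of -2.1 kcal/mol, -2.8 kcal/mol to -1.3 kcal/mol for four in five; here it lies under that range. Taking 2.1 kcal/mol off the electronic barrier of each of these reactions gave the one in free energy to within 0.8 kcal/mol in at least four cases in five: the margin to keep. Here: 33.5 kcal/mol with the median correction, 32.5 kcal/mol by the calculation: 1.0 kcal/mol apart, outside the margin.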